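How high is the barrier for this ring to give up hydrogen, and which number should you quote? Start with the drawing. `CO[C:6]1=[CH:9][CH2:4]N(C)[CH2:1]1` is a five-membered ring holding one nitrogen, which carries a methyl group. C6 bears a methoxy group and is double-bonded to C9. C1 and C4 flank the nitrogen; C1 carries H1 and C4 carries H4. The step removes H4 and H1 as `[H][H]` and leaves `CO[c:6]1[cH:9][cH:4]n(C)[cH:1]1`. So H4-C4 and C1-H1 break, H4-H1 forms, C4-C9 and C6-C1 each rise to a double bond, and C9-C6 drops to a single bond.

The forecaster reasoned that both carbon-hydrogen bonds would have to be largely broken before the new bond was well formed. It thought that the two hydrogens must come within bonding distance across the nitrogen at some cost. The forecaster expected the nitrogen lone pair and the methoxy group to help somewhat. The forecaster reasoned that the bonds lost would outweigh the bonds made. It expected the new five-membered aromatic ring to recover part of that cost but not all of it.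

Now the energies: unless something else is named, an energy here is an electronic energy at ωB97M-V/def2-TZVP on geometries from B3LYP-D3(BJ)/def2-SVP in the gas phase, and a barrier is counted from the reactant at its lowest located minimum. The calculation places the saddle point at a 50.8 kcal/mol barrier in electronic energy above the reactant at its lowest located minimum at ωB97M-V/def2-TZVP//B3LYP-D3(BJ)/def2-SVP in the gas phase. The blind forecast of 52.0 kcal/mol for the barrier in electronic energy above the reactant at its lowest located minimum at ωB97M-V/def2-TZVP//B3LYP-D3(BJ)/def2-SVP in the gas phase was 1.2 kcal/mol too high, which counts as a hit. The other end of the step comes out at a reaction energy of 11.9 kcal/mol in electronic energy between the separate, relaxed molecules of the two sides at ωB97M-V/def2-TZVP//B3LYP-D3(BJ)/def2-SVP in the gas phase. The blind forecast of 9.0 kcal/mol for the reaction energy in electronic energy between the separate, relaxed molecules of the two sides at ωB97M-V/def2-TZVP//B3LYP-D3(BJ)/def2-SVP in the gas phase was 2.9 kcal/mol too low.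

Back to the saddle point, one kind of energy at a time. With zero-point energy included, you quote a 46.2 kcal/mol barrier in electronic energy with zero-point energy above the reactant at its lowest located minimum at ωB97M-V/def2-TZVP//B3LYP-D3(BJ)/def2-SVP in the gas phase. Passing to enthalpy, you quote a 45.7 kcal/mol barrier in enthalpy above the reactant at its lowest located minimum at ωB97M-V/def2-TZVP//B3LYP-D3(BJ)/def2-SVP in the gas phase. The next kind brings in entropy, and the computed value is a 46.6 kcal/mol barrier in free energy (harmonic, 1 atm) above the reactant at its lowest located minimum at ωB97M-V/def2-TZVP//B3LYP-D3(BJ)/def2-SVP in the gas phase.

The treatment of low modes after Grimme gives each vibration an entropy between that of a harmonic oscillator and that of a free rotor, closer to the rotor the softer the vibration, while zero-point energy and enthalpy stay harmonic. With that treatment the saddle point stands at a 46.6 kcal/mol barrier in free energy (low modes after Grimme, 1 atm) above the reactant at its lowest located minimum at ωB97M-V/def2-TZVP//B3LYP-D3(BJ)/def2-SVP in the gas phase. Changing the standard state gives a 46.6 kcal/mol barrier in free energy (low modes after Grimme, 1 M) above the reactant at its lowest located minimum at ωB97M-V/def2-TZVP//B3LYP-D3(BJ)/def2-SVP in the gas phase.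

Where does the count start? From the path's own starting point, the calculation has a 50.8 kcal/mol barrier in electronic energy above the minimum at the reactant end of the path at ωB97M-V/def2-TZVP//B3LYP-D3(BJ)/def2-SVP in the gas phase.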